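What is the barrier of the step `O=C(C(F)(F)F)[C:4]#[N+:3][S-:1].C[C:5](c1c(F)c(F)c(F)c(F)c1F)=[O:7]>>C[C@@:5]1(c2c(F)c(F)c(F)c(F)c2F)[S:1][N:3]=[C:4](C(=O)C(F)(F)F)[O:7]1`, and what margin belongs to a further step of its class?

In the molecule on the left, the reacting carbon C4 stands directly on a carbonyl carbon, and that carbonyl carbon bears a trifluoromethyl group. C4 is triply bonded to N3, which carries a formal positive charge, and N3 is bonded to the terminal atom S1, which carries a formal negative charge. The molecule on the right is a ketone: its carbonyl carbon C5 bears a methyl group and a pentafluorophenyl ring, and its oxygen O7 is bonded to C5 alone.

As drawn, from left to right, this step is a 1,3-dipolar cycloaddition of a nitrile sulfide to a carbonyl group.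

The unit C4, N3, S1 supplies its two ends, C4 and S1, and the carbonyl group of the ketone supplies C5 and O7. Two bonds form: C4-O7 joins the carbon end of the nitrile sulfide to the carbonyl oxygen, and S1-C5 joins its sulfur end to the carbonyl carbon. C4-N3, a triple bond in the reactant, is a double bond in the product, and O7-C5 drops to a single bond. The product carries no formal charges and holds a new five-membered ring. C5 now bears S1, O7, the methyl group and the pentafluorophenyl ring, four different substituents, and it is drawn with one defined configuration. C4 now bears O7 beside its acyl carbon.

Measured from the separated molecules, the two barriers share one level, B3LYP-D3(BJ)/def2-SVP, which also gave geometries and harmonic frequencies; each gas counts as ideal, 1 atm, 298.15 K; in this class two molecules meet at the saddle point. To the electronic barrier are added the changes in zero-point energy and thermal enthalpy and the entropy term, which is minus the temperature times the change in entropy. This step's barrier: 2.5 kcal/mol in electronic energy, 17.6 kcal/mol in free energy; the correction is +15.1 kcal/mol. Two molecules become one unit at the saddle point, so free motion turns into vibration: the entropy term alone comes to +14.7 kcal/mol. Over 52 counted steps of the class: a median correction of +13.8 kcal/mol, +12.3 kcal/mol to +15.1 kcal/mol for four in five; this step's correction lies at the upper end of that range. To estimate a further step of this class, add 13.8 kcal/mol to its electronic barrier and expect to be within 1.5 kcal/mol, as for at least four in five counted steps. Here: 16.3 kcal/mol by the sum, 17.6 kcal/mol by the calculation: 1.3 kcal/mol apart, inside the margin.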